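The first thought on seeing the structures goes to the step itself, `C/[N:5]=[C:9](\C(F)(F)F)[O:1][c:7]1cccc(Br)c1>>C[N:5]([C:9](C(F)(F)F)=[O:1])[c:7]1cccc(Br)c1`. As drawn, from left to right, this step is a Chapman rearrangement. What does the drawing alone settle? On the left, the ring carbon C7 is bonded to O1, and O1 to C9. N5 carries a methyl group and is double-bonded to C9, which also bears the trifluoromethyl group. On the right, C7 is bonded to N5, and the bromine stays on the same ring. So C7-O1 breaks and C7-N5 forms, while O1-C9 rises to a double bond and C9-N5 drops to a single bond. The drawing leaves three things open: how high the barrier stands, how long the two changing bonds are at the saddle point, and where along the path that saddle point falls.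

The forecaster reasoned that the aryl carbon leaves oxygen and binds nitrogen in one concerted motion. The forecaster pictured an attack of the imine nitrogen on the ring while the ring-oxygen bond is being cut. The forecaster argued that attack at a carbon already bonded to oxygen should be costly, and that the bridging arrangement should add to the cost. The trifluoromethyl group was thought to help by pulling electron density away. The bromine was expected to help as well by withdrawing inductively. The nitrogen was thought to be a moderate nucleophile. The forecaster judged that the costs should outweigh the help.

On the geometry, the forecaster reasoned that both bonds should be long and nearly equal at the saddle point. That would place the transition state close to the middle. The forecaster expected the breaking bond to be slightly shorter than the forming one because the product side should be more stable.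

Each of these needs a number, and an energy needs a convention. Here, unless something else is named, barriers are counted from the reactant at its lowest located minimum and given in electronic energy, in the gas phase, at ωB97M-V/def2-TZVP//B3LYP-D3(BJ)/def2-SVP. How high, then, is the climb? The calculation gives a 43.0 kcal/mol barrier at ωB97M-V/def2-TZVP//B3LYP-D3(BJ)/def2-SVP in the gas phase, in electronic energy, above the reactant at its lowest located minimum. The blind forecast of 38.0 kcal/mol for the barrier in electronic energy above the reactant at its lowest located minimum at ωB97M-V/def2-TZVP//B3LYP-D3(BJ)/def2-SVP in the gas phase came out 5.0 kcal/mol too low. And where does the step end? It closes with a -21.0 kcal/mol reaction energy at ωB97M-V/def2-TZVP//B3LYP-D3(BJ)/def2-SVP in the gas phase, in electronic energy, between the reactant and the product, each at its lowest located minimum.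

Is the saddle point a genuine one, and does anything stand between the two ends? The optimised structure has a single imaginary frequency of 621i cm-1, and the path has a single stage.

Now the new bond: what separates the two atoms at the saddle point? The optimised structure places them at a C7-N5 distance of 1.91 Å at the transition state. The forecast of 2.00 Å for C7-N5 came out 0.09 Å too long, which counts as a hit. The finished bond shows a C7-N5 distance of 1.43 Å at the product end of the path.

And the old bond? It starts from a C7-O1 distance of 1.38 Å at the reactant end of the path and reaches a C7-O1 distance of 1.79 Å at the transition state. The forecast of 1.92 Å for C7-O1 came out 0.13 Å too long, which counts as a hit.

What moves in the imaginary mode? C7-N5 makes up 40% of the stretching of the two forming and breaking bonds in the imaginary mode, and C7-O1 makes up 60% of the stretching of the two forming and breaking bonds in the imaginary mode.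

Distances alone cannot say how far each bond has come, so a second measure is needed. Here, by bond order is meant the Wiberg bond order in the IAO basis, by charge the IAO charge, at B3LYP-D3(BJ)/def2-SVP. The saddle point carries a C7-N5 bond order of 0.47 at the transition state and a C7-O1 bond order of 0.51. The bonds from C9 to its two neighbours in the shift stand at an O1-C9 bond order of 1.31 and a C9-N5 bond order of 1.58.

Has charge shifted on the way there? O1 goes from a charge of -0.30 e on O1 at the reactant end of the path to a charge of -0.38 e on O1 at the transition state. N5 goes from a charge of -0.29 e on N5 at the reactant end of the path to a charge of -0.23 e on N5 at the transition state. C7 goes from a charge of 0.20 e on C7 at the reactant end of the path to a charge of 0.24 e on C7 at the transition state.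

That leaves the place of the saddle point on the path, and the answer has to come from progress in bond order. C7-N5 stands at 47% of its change in bond order, and C7-O1 stands at 48% of its change in bond order. The two forming and breaking bonds have made 47% of their change in bond order on average, with a synchronicity of 0.99 at the transition state. C7-O1 and C7-N5 are about equally far along at the transition state. The blind forecast that the transition state would be central holds: the transition state is central.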